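The forecaster saw the two drawn reactants, the drawn product, the list of bonds that change, and the level and medium that were asked for. It saw no energy, no length and no bond order from the calculation. The whole step reads `COC(=O)C[N+:4](=[CH2:2])[O-:7].C[C:1]([N+](=O)[O-])=[CH2:3]>>COC(=O)C[N:4]1[CH2:2][C@@:1](C)([N+](=O)[O-])[CH2:3][O:7]1`. To fix the names, partner A is `[CH2:2]=[N+:4]([O-:7])CC(=O)OC`, which bears C2, N4 and O7, and partner B is `[CH2:3]=[C:1](C)[N+](=O)[O-]`, which bears C1 and C3. In partner A the atoms C2, N4 and O7 stand in a row, with a formal positive charge on N4 and a formal negative charge on O7, and N4 also bears a methylene group that leads to a methyl ester. In partner B the atom C1 bears a methyl group and a nitro group, while C3 is a plain methylene end. The product `COC(=O)C[N:4]1[CH2:2][C@@:1](C)([N+](=O)[O-])[CH2:3][O:7]1` holds a ring of five atoms made of N4, C2, C1, C3 and O7. Two bonds must form for this ring: C2-C1 forms and O7-C3 forms. As drawn, C2-N4 drops to a single bond and C1-C3 drops to a single bond.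

The forecaster reasoned that the nitro group on C1 would make the alkene the electron-poor side and the other molecule the electron-rich one. It reasoned that O7 should be the most nucleophilic site and that C3 should be the electrophilic end of the alkene. The oxygen-carbon contact was therefore expected to be the closer of the two at the saddle point. For C2-C1 the forecaster argued that C1 would become a quaternary centre and that negative charge gathering there could spread into the nitro group. It therefore expected this carbon-carbon contact to stay the longer one. The forecaster thought that the remote ester would take some electron density from the three-atom unit and should add somewhat to the climb. The forecaster judged that the nitro group would ease the reaction. The barrier from the complex was on this reasoning expected to be moderate. The forecaster pictured one bond advanced and one still long in a reaction that should release much energy, and it concluded that the transition state would be central.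

The calculation locates a saddle point in which the reacting atoms form a ring of five atoms, in the exo arrangement, and the path has a single stage. Its vibrational analysis has a single imaginary frequency of 396i cm-1. The carbon-carbon contact comes out with C2-C1 at 2.22 Å at the transition state. The forecast of 2.35 Å for C2-C1 is 0.13 Å longer than the calculated value and counts as a hit. The optimised structure has O7-C3 at 1.94 Å. For this second contact, the forecast of 2.05 Å for O7-C3 is 0.11 Å longer than the calculated value and counts as a hit.

How far the bonds have changed needs a convention: by bond order is meant the Wiberg bond order in the IAO basis, by charge the IAO charge, at B3LYP-D3(BJ)/def2-SVP. On that scale C2-C1 stands at 34% of its change in bond order at the transition state, and O7-C3 stands at 46% of its change in bond order. As a mean, the two forming bonds have made 40% of their change in bond order on average. Within the two partners the computed structure shows a bond order of 1.40 for C2-N4 and a bond order of 1.38 for C1-C3. As to where the saddle point lies on the path, the blind forecast that the transition state would be central does not hold: this is an early transition state.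

The energies need their own convention: barriers are counted from the complex of the two partners; unless something else is named they are given in electronic energy, in the gas phase, at ωB97M-V/def2-TZVP//B3LYP-D3(BJ)/def2-SVP. The frontier orbitals of the free partners come next, and the gap from the HOMO of partner B to the LUMO of partner A at B3LYP-D3(BJ)/def2-SVP, 7.1 eV, is larger than the gap from the HOMO of partner A to the LUMO of partner B at B3LYP-D3(BJ)/def2-SVP, 3.8 eV. In the matter of charge flow, partner A has given up 0.08 e of charge at the transition state. Bending each partner into its shape at the saddle point has a cost, and the electronic distortion energy of partner A at B3LYP-D3(BJ)/def2-SVP in the gas phase, 12.9 kcal/mol, and that of partner B, 12.4 kcal/mol, are about the same. Against these costs stands an electronic interaction energy of -24.1 kcal/mol between the two distorted partners at the transition state at B3LYP-D3(BJ)/def2-SVP in the gas phase. The ring closure ends with a reaction energy in electronic energy between the minima at the two ends of the path at ωB97M-V/def2-TZVP//B3LYP-D3(BJ)/def2-SVP in the gas phase that comes to -29.8 kcal/mol. The height of the saddle point depends on the functional: keeping the structures of the saddle point and of the minima on both sides as B3LYP-D3(BJ)/def2-SVP gave them, the barrier in electronic energy above the complex of the two partners in the gas phase is 11.9 kcal/mol at B3LYP-D3(BJ)/def2-SVP, 12.1 kcal/mol at M06-2X/6-31G(d), 12.4 kcal/mol at PBE0-D3(BJ)/def2-TZVP, 17.0 kcal/mol at ωB97X-D/def2-TZVP and 15.6 kcal/mol at ωB97M-V/def2-TZVP. The blind forecast of 12.0 kcal/mol for the barrier in electronic energy above the complex of the two partners at ωB97M-V/def2-TZVP//B3LYP-D3(BJ)/def2-SVP in the gas phase lies 3.6 kcal/mol under the calculated value.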